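Handed the step `c1ccc(O[C:5]([CH:7]=[C:8]=[O:2])=[O:6])cc1.C1C[C:9](=[O:10])C1>>c1ccc(O[C:5]2=[CH:7][C:8](=[O:2])[O:10][C:9]3(CCC3)[O:6]2)cc1`, the forecaster thought of the central ketene carbon C8 as the strongly electrophilic centre of the pair. The step drawn here, read from left to right, is a [4+2] cycloaddition of an alpha-oxoketene with a carbonyl compound to a 1,3-dioxin-4-one. Partner A is `[O:2]=[C:8]=[CH:7][C:5](=[O:6])Oc1ccccc1`, which bears O2, C5, O6, C7 and C8, and partner B is `[O:10]=[C:9]1CCC1`, which bears C9 and O10.

Partner A holds a chain of four atoms, O6, C5, C7 and C8, with O2 on the end of it and a phenoxy group on C5. Partner B is a ketone in a four-membered ring. Its carbonyl carbon is C9 and its oxygen is O10. The product carries a new six-membered ring, spiro-joined to the four-membered one. The new ring runs through C5, C7, C8, O10, C9 and O6. Two bonds form, O6-C9 and C8-O10. C5-C7 rises to a double bond. O6-C5 drops to a single bond, C7-C8 drops to a single bond and C9-O10 drops to a single bond.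

The forecaster thought that the positive end of the cumulated system would lie on C8. It reasoned that the conjugated ester carbonyl should activate that carbon further. The forecaster reasoned that O10 should attack C8 and that this contact should be the more advanced one. It argued that the ester carbonyl oxygen O6 would be a weak nucleophile. The forecaster mistakenly assumed that C9 would become electrophilic enough only once negative charge had built up on O10, whereas it is donation of electron density from O10 to C8 that makes C9 more electrophilic. The forecaster concluded that C8-O10 would be short at the transition state and that O6-C9 would still be long. It inferred that the transition state would be early. It judged that the free-energy barrier would combine an electronic barrier with the entropy cost of joining two molecules.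

The calculation locates a saddle point with a single imaginary frequency of 234i cm-1, and along the path the bonds change in one stage. Motion through that saddle point engages both closures: O6-C9 makes up 44% of the stretching of the two forming bonds in the imaginary mode, and C8-O10 makes up 56% of the stretching of the two forming bonds in the imaginary mode.

Geometry comes next. Take the closure at C9. The optimised structure has O6-C9 measuring 2.14 Å at the transition state, and the path ends with O6-C9 measuring 1.44 Å at the product end of the path. As for this distance, the blind forecast of 2.30 Å for O6-C9 at the transition state came out 0.16 Å too long. At C8 the saddle point shows C8-O10 measuring 1.76 Å, and the ring closes with C8-O10 measuring 1.40 Å at the product end of the path. The blind forecast of 1.80 Å for C8-O10 at the transition state came out 0.04 Å too long, which counts as a hit.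

How far have the two forming bonds come at the saddle point? Bond orders are Wiberg bond orders in the IAO basis and charges are IAO charges, at B3LYP-D3(BJ)/def2-SVP. Between these two bonds, the bond order of O6-C9 at the transition state, 0.19, is smaller than that of C8-O10, 0.45. O6-C9 stands at 21% of its change in bond order at the transition state, and C8-O10 stands at 47% of its change in bond order. The two forming bonds have made 34% of their change in bond order on average. The blind forecast that the transition state would be early holds: the transition state is early.

The bonds already drawn in the two partners carry orders of their own at that point. In partner A the saddle point has a bond order of 1.23 for C5-C7 at the transition state, a bond order of 1.53 for O6-C5 and a bond order of 1.39 for C7-C8. The ketene carbonyl shows a bond order of 1.93 for O2-C8, and the ketone carbonyl of partner B shows a bond order of 1.56 for C9-O10.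

What do the frontier orbitals of the separated partners look like? Partner A has the HOMO of partner A at -6.7 eV at B3LYP-D3(BJ)/def2-SVP and the LUMO of partner A at -1.9 eV at B3LYP-D3(BJ)/def2-SVP. Partner B has the HOMO of partner B at -6.8 eV at B3LYP-D3(BJ)/def2-SVP and the LUMO of partner B at -0.8 eV at B3LYP-D3(BJ)/def2-SVP. Of the two possible pairings of these orbitals, the gap from the HOMO of partner A to the LUMO of partner B at B3LYP-D3(BJ)/def2-SVP, 6.0 eV, is larger than the gap from the HOMO of partner B to the LUMO of partner A at B3LYP-D3(BJ)/def2-SVP, 4.9 eV.

Energy enters the account here. Energies are given in free energy (harmonic, 1 M) at M06-2X/def2-TZVP//B3LYP-D3(BJ)/def2-SVP in the gas phase, unless something else is named, and a barrier is counted from the separated molecules. Bringing the partners into the saddle-point shape has a price. The electronic distortion energy of partner B at B3LYP-D3(BJ)/def2-SVP in the gas phase, 5.1 kcal/mol, is smaller than that of partner A, 22.0 kcal/mol. Set against that stands an electronic interaction energy of -27.5 kcal/mol between the two distorted partners at the transition state at B3LYP-D3(BJ)/def2-SVP in the gas phase. Across the step as a whole the calculation arrives at a reaction energy in free energy (harmonic, 1 M) between the separate, relaxed molecules of the two sides at M06-2X/def2-TZVP//B3LYP-D3(BJ)/def2-SVP in the gas phase that comes to -1.9 kcal/mol.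

How high is the climb? The barrier in free energy (harmonic, 1 M) above the separated molecules in the gas phase, always with the saddle point and the minima on both sides as optimised at B3LYP-D3(BJ)/def2-SVP, comes to 14.0 kcal/mol at B3LYP-D3(BJ)/def2-SVP, 16.5 kcal/mol at PBE0-D3(BJ)/def2-TZVP, 20.7 kcal/mol at ωB97X-D/6-311+G(d,p), 16.6 kcal/mol at ωB97X-D/def2-SVP and 19.6 kcal/mol at M06-2X/def2-TZVP. The blind forecast of 20.0 kcal/mol for the barrier in free energy (harmonic, 1 M) above the separated molecules at M06-2X/def2-TZVP//B3LYP-D3(BJ)/def2-SVP in the gas phase came out 0.4 kcal/mol too high, which counts as a hit.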